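Start from the structures as drawn: `CO[C:2]1=[CH:8][CH:1]=[CH:6]C1` and `FC(F)C[CH:9]=[O:7]`. In the ring molecule the methoxy group sits on C2, which is drawn double to C8. C1 is drawn double to C6, and a methylene carbon joins C6 to C2 to close a five-membered ring. That gives a diene chain C2, C8, C1, C6, with the methoxy group on one terminus and a hydrogen plus the ring methylene on the other. In the aldehyde, C9 is double-bonded to O7 and carries a hydrogen and a difluoroethyl chain: a methylene right next to C9, then the carbon with the two fluorines.

Now the fork. The two diene termini each have to bond to one end of the carbonyl, and there are two ways to pair them. On the meta paths C6-C9 forms and C2-O7 forms. On the ortho paths C2-C9 forms and C6-O7 forms. Either way C9-O7 drops to a single bond, C1-C8 rises to a double bond, and C2-C8 and C1-C6 drop to single bonds. At each transition state the reacting atoms form a ring of six atoms. Each pairing comes in an endo and an exo form, with the same bonds and a different configuration. That makes four named paths: the endo meta path leads to `CO[C@]12C=C[C@H](C1)[C@@H](CC(F)F)O2`, the exo meta path to `CO[C@]12C=C[C@H](C1)[C@H](CC(F)F)O2`, the endo ortho path to `CO[C@@]12C=C[C@@H](C1)O[C@@H]2CC(F)F` and the exo ortho path to `CO[C@]12C=C[C@H](C1)O[C@@H]2CC(F)F`.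

From the structures alone, the forecaster reasoned that the methoxy group on C2 would push density onto the far terminus C6. It reasoned that C6 would bond to the electrophilic carbonyl carbon C9 and that O7 would close onto C2. The forecaster expected that this meta pairing would also gain from an acetal-like carbon at C2. The forecaster judged that both ortho paths should lie clearly higher than both meta paths. On endo against exo, the forecaster argued that the saturated chain on C9 would offer no orbital attraction. The forecaster thought that the chain would have less room in the endo arrangement. The forecaster expected exo slightly below endo in each pair, with the meta-ortho split much larger than the endo-exo split. The expected order of barriers would run exo meta, endo meta, exo ortho, endo ortho.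

Unless something else is named, barriers are counted from the separated molecules and given in electronic energy, in the gas phase, at ωB97M-V/def2-TZVP//B3LYP-D3(BJ)/def2-SVP. The blind forecast that the barriers would rise in the order the exo meta path, the endo meta path, the exo ortho path and the endo ortho path does not hold: in rising order of the barrier in electronic energy above the separated molecules at ωB97M-V/def2-TZVP//B3LYP-D3(BJ)/def2-SVP in the gas phase: the endo meta path, 11.3 kcal/mol; the exo meta path, 14.2 kcal/mol; the endo ortho path, 20.9 kcal/mol; the exo ortho path, 22.8 kcal/mol.

Now the saddle points, one path at a time. Bond orders are Wiberg bond orders in the IAO basis, at B3LYP-D3(BJ)/def2-SVP. Start with the endo meta structure, which has C6-C9 at 1.93 Å and C2-O7 at 2.23 Å at the transition state of the endo meta path. C6-C9 has made 55% of its change in bond order, and C2-O7 has made 24% of its change in bond order. C6-C9 is further along than C2-O7 at the transition state of the endo meta path, and the transition state of the endo meta path is early.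

Its exo partner makes the same bonds and shows C6-C9 at 1.91 Å and C2-O7 at 2.27 Å at the transition state of the exo meta path. C6-C9 has made 57% of its change in bond order, and C2-O7 has made 23% of its change in bond order. At the transition state of the exo meta path, C2-O7 is less advanced than C6-C9, and the transition state of the exo meta path is central.

On the ortho side the optimised exo structure has C2-C9 at 2.01 Å and C6-O7 at 1.99 Å at the transition state of the exo ortho path. C2-C9 has made 52% of its change in bond order, and C6-O7 has made 44% of its change in bond order. The transition state of the exo ortho path is central.

The endo ortho structure has C2-C9 at 1.97 Å and C6-O7 at 2.06 Å at the transition state of the endo ortho path. C2-C9 has made 52% of its change in bond order, and C6-O7 has made 38% of its change in bond order. The transition state of the endo ortho path is central.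

Back to the energies, beginning with the two meta paths, which differ in configuration alone. The barrier in electronic energy above the separated molecules at ωB97M-V/def2-TZVP//B3LYP-D3(BJ)/def2-SVP in the gas phase of the exo meta path lies 2.9 kcal/mol above that of the endo meta path. For that pair, the endo meta path is favoured over the exo meta path, of the paths computed. Across the pairing of bonds, the barrier in electronic energy above the separated molecules at ωB97M-V/def2-TZVP//B3LYP-D3(BJ)/def2-SVP in the gas phase of the endo ortho path lies 9.6 kcal/mol above that of the endo meta path. The remaining comparison is the exo ortho one: the barrier in electronic energy above the separated molecules at ωB97M-V/def2-TZVP//B3LYP-D3(BJ)/def2-SVP in the gas phase of the exo ortho path lies 11.5 kcal/mol above that of the endo meta path.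

For comparison, the calculation also holds a barrier on the endo meta path of 8.4 kcal/mol in electronic energy above the separated molecules at B3LYP-D3(BJ)/def2-SVP in the gas phase. Beside it stands a barrier on the exo meta path of 9.9 kcal/mol in electronic energy above the separated molecules at B3LYP-D3(BJ)/def2-SVP in the gas phase. The ortho paths come to a barrier on the endo ortho path of 17.5 kcal/mol in electronic energy above the separated molecules at B3LYP-D3(BJ)/def2-SVP in the gas phase. The last entry of this kind is a barrier on the exo ortho path of 18.6 kcal/mol in electronic energy above the separated molecules at B3LYP-D3(BJ)/def2-SVP in the gas phase.

Now the product side. In rising order of the reaction energy in electronic energy between the separate, relaxed molecules of the two sides at ωB97M-V/def2-TZVP//B3LYP-D3(BJ)/def2-SVP in the gas phase: the endo meta path, -17.1 kcal/mol; the exo meta path, -15.7 kcal/mol; the exo ortho path, -10.9 kcal/mol, and the endo ortho path, -10.4 kcal/mol, about the same.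

Does the reaction energy go along with the barrier here?

Among the four paths, in every pair that differs in both, the lower barrier in electronic energy above the separated molecules at ωB97M-V/def2-TZVP//B3LYP-D3(BJ)/def2-SVP in the gas phase goes with the lower reaction energy between the separate, relaxed molecules of the two sides; in one further pair the barrier differs though the reaction energy does not.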